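What can be trusted before any number is at hand? Only the drawing. The reactant `[H]/[N:1]=[CH:6]/[CH:9](N)[N:8](N)[NH:7]C` carries an imine at one end, N1 doubly bonded to C6. C6 is joined to C9, and C9 bears an amino group. C9 is also bonded to N8, which has an amino group of its own. N8 is bonded to N7, and N7 holds a methyl group and the hydrogen H7. The products are `C/[N:7]=[N:8]/N` and `N/[CH:9]=[CH:6]/[NH2:1]`. Reading one side against the other, N1-H7 forms, N7-H7 breaks and N8-C9 breaks. As drawn, N8-N7 rises to a double bond, C9-C6 rises to a double bond, and N1-C6 drops to a single bond. The reacting atoms form a ring of six atoms at the transition state.

What would somebody say who had only these structures? The forecaster reasoned that one cyclic array carrying all the changes should give a path in a single stage. On the height of the barrier, the forecaster argued that the breaking bond at N8 should be weak and that the lone pairs on N7 and N8 would loosen it further. It reasoned that the amino groups would support the developing double bonds and that the lone pair on N1 should make the hydrogen shift easy. Against this, the forecaster thought that the cyclic transfer and the partial bond breaking would still cost energy. On the sequence, the forecaster pictured the light hydrogen leaving N7 first, and it expected the new bond to N1 to be completed last. The forecaster assumed that the reaction would be close to thermoneutral with much reorganisation, so the transition state was expected midway.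

Two conventions have to be fixed before any of this can be tested. For the bonds, bond orders are Wiberg bond orders in the IAO basis and charges are IAO charges. For the energies, barriers are counted from the minimum at the reactant end of the path; unless something else is named they are given in electronic energy, in the gas phase, at B3LYP-D3(BJ)/def2-SVP.

Where do the three bonds stand at the reactant end of the stretch? The things to look at are the gap between N1 and H7 and the link from C9 to N8: 1% into the stretch of the path in which the bonds change, the electronic energy at B3LYP-D3(BJ)/def2-SVP in the gas phase stands at 10.1 kcal/mol above the minimum at the reactant end of the path; N1-H7 is 1.94 Å long (bond order 0.07), N7-H7 is 1.03 Å long (0.84), N8-C9 is 1.57 Å long (0.88).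

Which of the bonds moves next, the heavy-atom bond or the bonds to hydrogen? Along the path N7-H7 lags behind N8-C9, and along the path N8-C9 changes before N1-H7. On the two bonds to H7, the blind forecast that N7-H7 would change before N1-H7 along the path does not hold: along the path N7-H7 and N1-H7 change together.

How high is the top? The path passes over a 25.7 kcal/mol barrier in electronic energy above the minimum at the reactant end of the path at B3LYP-D3(BJ)/def2-SVP in the gas phase. On the same geometries the second method yields a 38.2 kcal/mol barrier in electronic energy above the minimum at the reactant end of the path at ωB97M-V/def2-TZVP//B3LYP-D3(BJ)/def2-SVP in the gas phase. As for the height, the blind forecast of 31.0 kcal/mol for the barrier in electronic energy above the minimum at the reactant end of the path at B3LYP-D3(BJ)/def2-SVP in the gas phase lies 5.3 kcal/mol over the calculated value.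

Where on the path does that top sit? The transition state lies at 64% of the stretch of the path in which the bonds change. Concerning its position, the blind forecast that the transition state would be central does not hold: judged by how far the bond changes have come, the transition state is early.

What remains to be checked is the hydrogen itself, just beyond the top, where H7 sits between its two nitrogen atoms: 75% into the stretch of the path in which the bonds change, the electronic energy at B3LYP-D3(BJ)/def2-SVP in the gas phase stands at 20.6 kcal/mol above the minimum at the reactant end of the path; N1-H7 is 1.20 Å long (bond order 0.58), N7-H7 is 1.37 Å long (0.33), N8-C9 is 2.35 Å long (0.19).

Is there any pause between the changes? The blind forecast that the path would run in one stage holds: along the path the bonds change in one stage.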